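Let us begin with what the forecaster could see: the two structures, the bonds that change, the level and the medium. Every number of the calculation stayed hidden from it. We put on the board what it had in front of it: `C[C@:2](O)([CH2:4][O:7]O)[C@@H:1](C)O>>C[C@:2](O)([O:7]O)[CH2:4][C@@H:1](C)O`.

Let us read the left side. C2 carries a methyl group, a hydroxyl group, C1 and C4. C1 carries a methyl group, a hydroxyl group and a hydrogen. C4 is a methylene carbon, and it holds O7, the inner oxygen of the peroxide group. On the right side, O7 is bonded to C2 and C1 is bonded to C4, while C2 and C4 stay joined. Two bonds break, C2-C1 and C4-O7, and two bonds form, C1-C4 and C2-O7.

The forecaster pictured a concerted double shift, with C1 walking from C2 to C4 and O7 walking the other way. It reasoned that two strong single bonds would have to loosen at once in a four-centre array. It judged that this array would be orbitally awkward and would carry an intrinsic penalty. The forecaster thought that the hydroxyl groups on C2 and C1 should help by stabilising partial positive character. It thought that the weak oxygen-oxygen bond behind O7 would make O7 a decent migrating group. It concluded that these effects would lower the barrier somewhat but would leave the penalty in place. It reasoned that reactant and product would be neutral, saturated and of similar stability, and it expected a central transition state. It expected C2-C1 to be stretched and C2-O7 to be the shorter of the two at the saddle point, since oxygen should bridge more tightly than carbon.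

Now the calculation. The level is ωB97M-V/def2-TZVP//B3LYP-D3(BJ)/def2-SVP in the gas phase and the energies are given in electronic energy, unless something else is named; a barrier is counted from the minimum at the reactant end of the path. For the step as a whole the calculation gives a -8.5 kcal/mol reaction energy in electronic energy between the minima at the two ends of the path at ωB97M-V/def2-TZVP//B3LYP-D3(BJ)/def2-SVP in the gas phase. At this level the step runs further downhill than the forecast of similar stability implied. The climb to the saddle point comes out as an 88.2 kcal/mol barrier in electronic energy above the minimum at the reactant end of the path at ωB97M-V/def2-TZVP//B3LYP-D3(BJ)/def2-SVP in the gas phase. The blind forecast of 47.0 kcal/mol for the barrier in electronic energy above the minimum at the reactant end of the path at ωB97M-V/def2-TZVP//B3LYP-D3(BJ)/def2-SVP in the gas phase came out 41.2 kcal/mol too low.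

We turn to the geometry and take the carbon-carbon bond that breaks at C2. The optimised structures have C2-C1 measuring 1.56 Å at the reactant end of the path and C2-C1 measuring 2.36 Å at the transition state. The forecast of 2.05 Å for C2-C1 came out 0.31 Å too short.

Then the new bond to oxygen at C2. In the computed structures we read C2-O7 measuring 1.46 Å at the product end of the path and C2-O7 measuring 2.41 Å at the transition state. The forecast of 1.95 Å for C2-O7 came out 0.46 Å too short.

The reacting atoms form a ring of four atoms at the transition state, and the two bonds at C4 are its remaining sides. There we note C1-C4 measuring 2.10 Å and C4-O7 measuring 2.04 Å.

Next we turn from distances to electrons. By bond order is meant the Wiberg bond order in the IAO basis, by charge the IAO charge, at B3LYP-D3(BJ)/def2-SVP. Of the two bonds that form, the bond order of C2-O7 at the transition state, 0.11, is smaller than that of C1-C4, 0.40. Of the two that break, the bond order of C4-O7 at the transition state, 0.29, is larger than that of C2-C1, 0.22. We can also ask how far each bond has travelled. C1-C4 has covered 40% of the way to its product bond order at the transition state, and C2-O7 has covered 9% of the way to its product bond order. On the breaking side, C2-C1 has covered 76% of the way to its product bond order, and C4-O7 has covered 72% of the way to its product bond order.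

What remains is where the saddle point stands on the path. The four forming and breaking bonds have made 49% of their change in bond order on average. The blind forecast that the transition state would be central holds: the saddle point is central.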